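Which bonds have to be broken and which made in `C[c:7]1[n:6][n:1][n:2](C(F)(F)F)[n:8]1>>C[C:7]#[N+:8][N-:2]C(F)(F)F.[N:6]#[N:1]`?

The step drawn here, read from left to right, is a loss of dinitrogen from a 2-substituted tetrazole to a nitrile imine.

C7-N6 and N2-N1 break. Both belong to the ring on the left side. No two atoms that stand apart on that side are joined on the right, so the step makes no new connection between atoms.

What is the molecule on the left? It is a five-membered ring of four nitrogen atoms and one carbon atom, drawn with no formal charges.

What stands at the reacting atoms? C7 carries a methyl group, and N2 carries a trifluoromethyl group. N8 is the ring atom between C7 and N2, and it bears no substituent. N6 and N1 are the adjacent pair on the opposite side of the ring, and neither bears a substituent.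

What are the two molecules on the right? N6 and N1 make up dinitrogen, drawn with a triple bond between them. The other product is the open chain that remains of the ring, the nitrile imine. C7-N8 is drawn there as a triple bond. N8 bears a formal positive charge, and N2 bears a formal negative charge.

The class is one in which one molecule becomes two; the level is B3LYP-D3(BJ)/def2-SVP in the gas phase, for geometries and harmonic frequencies too; for both reaction energies the reactant side's energy is taken off the product side's: a difference between the separate, relaxed molecules of the two sides; 298.15 K, every species an ideal gas at 1 atm.

A correction of -16.8 kcal/mol leads from this step's reaction energy of 10.6 kcal/mol in electronic energy to -6.2 kcal/mol in free energy.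

-13.8 kcal/mol is the entropy term by itself: splitting one molecule into two trades vibration for translation and rotation; the remaining -3.0 kcal/mol of the correction comes from zero-point energy and thermal enthalpy.

Taking every class together, over 8,144 computed steps in which one molecule becomes two, none larger than 24 non-hydrogen atoms, the corrections centre on a median of -15.1 kcal/mol, with four in five between -17.1 kcal/mol and -13.3 kcal/mol; for a similar step of a class not counted here: take 15.1 kcal/mol off its electronic reaction energy; margin 2.0 kcal/mol. That margin comes from the steps counted, most of which lose a small molecule, and does not hold for every class: many steps that split a molecule take off about 18 kcal/mol.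

In this class by itself 274 steps are counted: a median correction of -16.5 kcal/mol, with four in five from -17.2 kcal/mol to -15.7 kcal/mol; this step lies inside that range.

The class's rule gives a further step's reaction energy in free energy as its electronic reaction energy less 16.5 kcal/mol, give or take 0.8 kcal/mol (how far that range reaches from its median); what the margin covers is the correction's spread, not the error of a reaction energy.

On this step, by the count of molecules alone, 10.6 kcal/mol less 15.1 kcal/mol gives -4.5 kcal/mol, 1.7 kcal/mol from the computed -6.2 kcal/mol: inside the count's margin of 2.0 kcal/mol.

Worked with the class's median, 10.6 kcal/mol less 16.5 kcal/mol comes to -5.9 kcal/mol, 0.3 kcal/mol from the computed -6.2 kcal/mol, inside the class's margin of 0.8 kcal/mol; here the class's rule comes nearer. B3LYP-D3(BJ)/def2-SVP puts this step's electronic reaction energy too high: on the same geometries ωB97M-V/def2-TZVP gives +8.6 kcal/mol.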